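On seeing the structures, the forecaster thought of a dipole closing onto an alkene to build a ring in a single event. The drawing is plain enough. One molecule is `[O-:8][N+:6]#[C:7]C(F)(F)F`, a linear chain of oxygen, nitrogen and carbon with a trifluoromethyl group on the carbon end. The other is `C/[CH:1]=[CH:5]\Cl`, an alkene with a methyl group on C1 and a chlorine on C5, both on the same side of the double bond. In the product `C[C@@H:1]1[O:8][N:6]=[C:7](C(F)(F)F)[C@@H:5]1Cl` two new bonds have appeared: C7-C5 forms and O8-C1 forms, and a five-membered ring results. For naming, partner A is `[O-:8][N+:6]#[C:7]C(F)(F)F`, which bears N6, C7 and O8, and partner B is `C/[CH:1]=[CH:5]\Cl`, which bears C1 and C5.

The forecaster reasoned that the trifluoromethyl group would pull electron density out of the dipole and make it a strong acceptor. It thought that this would tighten the interplay with the alkene and keep the barrier moderate. The forecaster argued that an alkene with a substituent on each carbon should cost something extra compared with a terminal one. Its figure for the barrier was expected to reflect both effects. On geometry, the forecaster assumed that the carbon end of the dipole would be the more reactive terminus, and it reasoned that the oxygen end would be softer and would keep the longer forming bond. The carbon-carbon contact was therefore expected to be the tighter of the two at the saddle point. The forecaster judged that both contacts would still be a good way from their final lengths, and it pictured the alkene as only partly pyramidalised. It concluded that the transition state should be early, as it thought would suit a cycloaddition that releases energy.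

Now to the calculation, starting with geometry. The path has a single stage, and the reacting atoms form a ring of five atoms at the saddle point. The optimised saddle point has C7-C5 measuring 2.19 Å at the transition state; the forecast of 2.20 Å for C7-C5 was 0.01 Å too long, which counts as a hit. For reference, the finished bond is C7-C5 measuring 1.50 Å at the product end of the path. The other contact comes out as O8-C1 measuring 2.41 Å at the transition state. On this length, the forecast of 2.40 Å for O8-C1 was 0.01 Å too short, which counts as a hit. In the ring as made one finds O8-C1 measuring 1.46 Å at the product end of the path.

How high is the climb? A word on conventions is needed here: energies are given in electronic energy at ωB97M-V/def2-TZVP//B3LYP-D3(BJ)/def2-SVP in the gas phase, unless something else is named, and a barrier is counted from the separated molecules. It helps to see what each molecule pays to reach its shape at the saddle point. Bending the dipole costs an electronic distortion energy of partner A of 18.4 kcal/mol at B3LYP-D3(BJ)/def2-SVP in the gas phase. The alkene pays an electronic distortion energy of partner B of 5.2 kcal/mol at B3LYP-D3(BJ)/def2-SVP in the gas phase. Set against these stands an electronic interaction energy of -14.9 kcal/mol between the two distorted partners at the transition state at B3LYP-D3(BJ)/def2-SVP in the gas phase. The figure depends on the method, and two other functionals are worth a look: one gives a barrier in electronic energy above the separated molecules at PBE0-D3(BJ)/def2-TZVP//B3LYP-D3(BJ)/def2-SVP in the gas phase that comes to 12.2 kcal/mol, and another gives a barrier in electronic energy above the separated molecules at M06-2X/6-311+G(d,p)//B3LYP-D3(BJ)/def2-SVP in the gas phase that comes to 13.3 kcal/mol. The reference method yields a barrier in electronic energy above the separated molecules at ωB97M-V/def2-TZVP//B3LYP-D3(BJ)/def2-SVP in the gas phase that comes to 13.7 kcal/mol. The blind forecast of 14.0 kcal/mol for the barrier in electronic energy above the separated molecules at ωB97M-V/def2-TZVP//B3LYP-D3(BJ)/def2-SVP in the gas phase was 0.3 kcal/mol too high, which counts as a hit. The ring closure as a whole comes with a reaction energy of -54.6 kcal/mol in electronic energy between the separate, relaxed molecules of the two sides at ωB97M-V/def2-TZVP//B3LYP-D3(BJ)/def2-SVP in the gas phase.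

What remains is how far the bonding has come at the top. For the terms used, by bond order is meant the Wiberg bond order in the IAO basis, by charge the IAO charge, at B3LYP-D3(BJ)/def2-SVP. At the carbon end, C7-C5 has made 30% of its change in bond order at the transition state, and at the oxygen end, O8-C1 has made 22% of its change in bond order. Electron flow between the two molecules is also on hand: partner A has taken up 0.08 e of charge at the transition state. Across the pair, the two forming bonds have made 26% of their change in bond order on average at the transition state. Concerning the position of the saddle point along the path, the blind forecast that the transition state would be early holds: the transition state is early.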